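Start with what sits at the reacting atoms as drawn: `C[C:4](=[O:7])[N-:6][N+:9]#[C:1]c1ccncc1>>C[c:4]1[o:7][c:1](-c2ccncc2)[n:9][n:6]1`. As drawn, from left to right, this step is a ring closure of an N-acyl nitrile imine to a 1,3,4-oxadiazole. C4 is the carbonyl carbon of an acetyl group: it carries a methyl group, a double bond to O7 and a single bond to N6. N6 bears the formal negative charge and carries no hydrogen. Its neighbour N9 bears the formal positive charge and is joined to C1 by a triple bond. C1 carries a pyridine ring, attached through the ring carbon para to the ring nitrogen. That ring has no labelled atom, and none of the bond changes touches it.

Read along the molecule, the reacting atoms form a chain of five: O7, C4, N6, N9, C1. One end of the chain is the carbonyl oxygen and the other is the carbon that bears the pyridine ring. The methyl group hangs on the second atom of the chain, and the pyridine ring on the fifth.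

One bond forms, C1-O7, and it joins the two ends of that chain, so a five-membered ring closes. No bond breaks. The other three changes are changes of bond order inside the chain. C4-O7, the carbonyl double bond, drops to a single bond. N6-C4, a single bond in the reactant, rises to a double bond. C1-N9 goes from a triple bond to a double bond. The new ring holds one oxygen, two neighbouring nitrogens and two carbons, and O7 now bears C4 and C1 as its two neighbours. Both formal charges are gone, and the product is a neutral molecule with the methyl group on C4 and the pyridine ring on C1.

In this class one molecule passes through the saddle point; level, geometries and harmonic frequencies: B3LYP-D3(BJ)/def2-SVP; an ideal gas, 298.15 K, 1 atm; barriers count from the reactant at its lowest located minimum. The Gibbs free energy of activation is the electronic barrier plus the changes in zero-point energy and thermal enthalpy, plus the entropy term, which is minus the temperature times the change in entropy. The barrier goes from 6.0 kcal/mol in electronic energy to 7.0 kcal/mol in free energy: by +1.0 kcal/mol. One molecule keeps its translation and nearly all its rotation: the entropy term alone comes to +2.0 kcal/mol. Four in five of 97 counted reactions of the class show a correction from +0.4 kcal/mol to +1.4 kcal/mol, median +0.8 kcal/mol; here it lies inside that range. A margin of 0.6 kcal/mol around the electronic barrier plus 0.8 kcal/mol took in at least four in five of these reactions: keep it for a further reaction. This reaction's own sum, 6.8 kcal/mol, misses the computed 7.0 kcal/mol by 0.2 kcal/mol: inside the margin.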